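What can be read off the drawing alone? The reactant `OC=[C:6]=[CH:9][NH2:5]` is a chain of three cumulated carbons. One end carbon, C9, carries the amino nitrogen N5 and the hydrogen H9. The other end carbon carries a hydroxyl group. Between them sits C6, which bears no hydrogen at all. In the product `O/C=[CH:6]/[C-:9]=[NH2+:5]` the former H9 stands on C6, C9 is left with only two neighbours and a formal negative charge, and N5 is drawn with a formal positive charge. So C9-H9 breaks and C6-H9 forms. As drawn, C9-C6 drops to a single bond and N5-C9 rises to a double bond. H9, C9 and C6 make up a three-membered ring at the transition state, and N5 lies outside that ring.

What would one expect from this much? The forecaster reasoned that the divalent carbon of the product should make the step costly in energy. It reasoned that a hydrogen bridged between two adjacent carbons would be costly in itself, so the barrier was expected to be a high one. The forecaster inferred from the unfavourable energy balance that the transition state should look like the product and so be late. The forecaster pictured the old bond to hydrogen as already stretched while the new one would still be weak, so that C9-H9 should change before C6-H9. The forecaster thought that no intermediate would interrupt the hydrogen's motion, so the path should run in a single stage.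

Before any of this can be tested, two conventions have to be known. For energies: unless something else is named, an energy here is an electronic energy at B3LYP-D3(BJ)/def2-SVP in the gas phase, and a barrier is counted from the minimum at the reactant end of the path. For bonds: the bond orders are of Wiberg's kind, in the IAO basis.

Where does H9 stand once it is bridging the two carbons, and what has that cost? In the calculation, 49% into the stretch of the path in which the bonds change, the electronic energy at B3LYP-D3(BJ)/def2-SVP in the gas phase stands at 57.1 kcal/mol above the minimum at the reactant end of the path; C6-H9 is 1.31 Å long (bond order 0.48), C9-H9 is 1.35 Å long (0.40). Where on this stretch is the top? The path shows that the transition state lies at 45% of the stretch of the path in which the bonds change. On the position of the saddle point, the blind forecast that the transition state would be late does not hold: judged by how far the bond changes have come, the transition state is central.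

How high is the top itself? The climb comes out as a 57.3 kcal/mol barrier in electronic energy above the minimum at the reactant end of the path at B3LYP-D3(BJ)/def2-SVP in the gas phase. A second functional on the same geometries yields a 57.6 kcal/mol barrier in electronic energy above the minimum at the reactant end of the path at ωB97M-V/def2-TZVP//B3LYP-D3(BJ)/def2-SVP in the gas phase. The blind forecast of 60.0 kcal/mol for the barrier in electronic energy above the minimum at the reactant end of the path at B3LYP-D3(BJ)/def2-SVP in the gas phase came out 2.7 kcal/mol too high.

Which of the two bonds to hydrogen moves when? For the new bond, C6-H9 is half changed at 47% of the stretch of the path in which the bonds change; for the old one, C9-H9 is half changed at 43% of that stretch. As to the sequence, the blind forecast that C9-H9 would change before C6-H9 along the path stays open: the calculation does not settle it.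

What remains to look at is the product end: how close H9 has come to C6, what is left of its tie to C9, and where the energy stands. There, 96% into the stretch of the path in which the bonds change, the electronic energy at B3LYP-D3(BJ)/def2-SVP in the gas phase stands at 37.9 kcal/mol above the minimum at the reactant end of the path; C6-H9 is 1.13 Å long (bond order 0.84), C9-H9 is 1.80 Å long (0.07). Regarding the number of stages, the blind forecast that the path would run in one stage holds: along the path the bonds change in one stage.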